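`O=[C:10]1[C@H:4]2[CH:7]=[C:3](c3ccccc3)[C@@H:6]([O:11]1)[C:9](Br)=[CH:1]2>>O=[C:10]=[O:11].Br[c:9]1[cH:6][c:3](-c2ccccc2)[cH:7][cH:4][cH:1]1`

`O=[C:10]1[C@@H:4]2[CH:7]=[C:3](C(F)(F)F)[C@H:6]([O:11]1)[C:9](Br)=[CH:1]2>>O=[C:10]=[O:11].FC(F)(F)[c:3]1[cH:7][cH:4][cH:1][c:9](Br)[cH:6]1`

The pair shown is made of two reactions of a single class: from left to right as drawn, a retro-Diels-Alder loss of carbon dioxide from the bicyclic adduct of a 2-pyrone and an alkyne each time.

The single change between the two structures is the group on C3: a phenyl group in the phenyl member, a trifluoromethyl group in the trifluoromethyl member. On the left-hand side of each reaction stands one molecule, a bicyclic compound with bridgeheads C4 and C6. Three two-atom bridges join them: C7 and C3, with a C7-C3 double bond; C1 and C9, with a C1-C9 double bond and bromine on C9; and C10 and O11, an ester link in which C10 carries a carbonyl oxygen. On the right-hand side stand two molecules: carbon dioxide, made of C10, O11 and the carbonyl oxygen, and a benzene ring of C1, C9, C6, C3, C7 and C4, with bromine on C9 and the varied group on C3. Two bonds break, C4-C10 and C6-O11, and no new bond joins atoms that were apart on the left-hand side. The O11-C10 single bond rises to a double bond. C4-C7, C4-C1, C3-C6 and C6-C9, drawn single on the left-hand side, gain double-bond character in the benzene ring; C7-C3 and C1-C9, double bonds on the left-hand side, are ring bonds of the benzene ring on the right-hand side. The varied group stands on C3 on each side. C3 is an end of C3-C6 and C7-C3, and is bonded to C6, one end of the breaking C6-O11; C4, an end of the other breaking bond, lies two bonds from C3 by way of C7. On the right-hand side the group and the bromine stand on ring atoms with C6 between them.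

What is compared throughout is the reaction energy at B3LYP-D3(BJ)/def2-SVP in the gas phase; the structures of reactants and products were optimised once, at B3LYP-D3(BJ)/def2-SVP, and their harmonic frequencies come from that level too; right-hand side less left-hand side, taken between the separate, relaxed molecules of the two sides: that is either member's reaction energy; lower means more negative or less positive, and a lower member is named only where the two differ by more than 1.0 kcal/mol; free energy is meant at 298.15 K, with each molecule as an ideal gas at 1 atm; two product molecules have more free motion than the one reactant had, and only the free energy counts that gain of entropy. The phenyl member has a reaction energy of -47.4 kcal/mol in electronic energy, the trifluoromethyl member one of -49.0 kcal/mol; the two differ by 1.6 kcal/mol, with the trifluoromethyl member the lower. The reaction energies in free energy are -60.7 kcal/mol (the phenyl member) and -62.9 kcal/mol (the trifluoromethyl member): the trifluoromethyl member is lower in reaction energy by 2.2 kcal/mol. On paper, the trifluoromethyl member's reaction forwards and the phenyl member's backwards add up to an exchange, whose energy is the trifluoromethyl member's reaction energy less the phenyl member's. From electronic energy to free energy, -13.3 kcal/mol is the shift of the phenyl member's reaction energy and -13.9 kcal/mol that of the trifluoromethyl member's: the difference goes from -1.6 kcal/mol to -2.2 kcal/mol, a change of 0.6 kcal/mol. For this class the count runs over 326 pairs, which draw on 245 reactions: a pair's difference changes by a median of 0.4 kcal/mol, against 13.4 kcal/mol for a reaction energy alone, both as sizes; in eight pairs out of ten the change is 0.8 kcal/mol or less; ranking is possible in electronic energy for 247 pairs: in free energy the ranking comes out the same in 213, opposite in none, too close to call in 34; this pair was itself counted. If a further pair from the class is to be judged, the difference in electronic energy serves as the estimate in free energy, to within 0.8 kcal/mol eight times out of ten; the lower member stays the lower in 213 of 247 pairs that can be ranked; the 0.4 kcal/mol of a difference compares with 13.4 kcal/mol for a reaction energy on its own: at least double; the 0.8 kcal/mol reflects how the differences scatter, not how accurate the harmonic treatment is. Held against that rule, this pair's difference changes by 0.6 kcal/mol, within the rule's 0.8 kcal/mol; the trifluoromethyl member stays the lower member, in electronic energy and in free energy.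

How often such an estimate holds was counted on some computed cases of the class; for further cases it may hold less often.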